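What can be read off the drawings alone? The ketene `CC(C)=[C:9]=[O:3]` has two methyl groups on the carbon next to C9, and C9 itself carries nothing but its double bonds to that carbon and to O3. The amidine `[H]/N=[CH:4]\[NH2:8]` has C4 between an imine nitrogen and the amino nitrogen N8; C4 bears H4, and N8 bears H8. The products are the enol `CC(C)=[CH:9][OH:3]` and `N=[C:4]=[NH:8]`. Two hydrogens therefore change owner. C9-H4 forms and C4-H4 breaks. O3-H8 forms and N8-H8 breaks. C9-O3 drops to a single bond and N8-C4 rises to a double bond. The reacting atoms C9, O3, H8, N8, C4 and H4 close a ring of six at the transition state.

What would one expect without a calculation? The forecaster reasoned that H4 should reach C9 with hydride character and that H8 should reach O3 as a proton. It thought that the proton transfer would be the easier part and that the loss of H4 from C4 would be the harder one, which should set the height of the barrier. The forecaster argued that the methyl groups would raise that height slightly. Since the two transfers seemed so unequal to the forecaster, it expected the proton to move first, with N8-H8 stretching before O3-H8 would be made. The hydride transfer was expected to come second, so that the path would show two stages around its one saddle point. The forecaster judged that the products would not be strongly favoured in energy and that the saddle point should then lie on the late side.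

Before any number can be weighed, its meaning has to be known. On the energies, what follows is electronic energy at B3LYP-D3(BJ)/def2-SVP in the gas phase wherever nothing else is named, with each barrier counted from the complex of the two partners. On the bonding measures, the charges are IAO charges and the bond orders are of Wiberg's kind, in the IAO basis.

Where do the two hydrogens stand in the middle of the stretch? The thing to look at is each hydrogen between its old and its new partner: 50% into the stretch of the path in which the bonds change, the electronic energy at B3LYP-D3(BJ)/def2-SVP in the gas phase stands at 37.6 kcal/mol above the complex of the two partners; C9-H4 is 1.40 Å long (bond order 0.34), O3-H8 is 1.49 Å long (0.17), C4-H4 is 1.27 Å long (0.57), N8-H8 is 1.05 Å long (0.72). The blind forecast that the proton would move first does not hold: here the transfer of H4 is further along than that of H8.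

How high is the top? The calculation finds a barrier of 42.2 kcal/mol in electronic energy above the complex of the two partners at B3LYP-D3(BJ)/def2-SVP in the gas phase. A second level on the same geometry yields a barrier of 50.2 kcal/mol in electronic energy above the complex of the two partners at ωB97M-V/def2-TZVP//B3LYP-D3(BJ)/def2-SVP in the gas phase. As to the height, the blind forecast of 36.0 kcal/mol for the barrier in electronic energy above the complex of the two partners at B3LYP-D3(BJ)/def2-SVP in the gas phase was 6.2 kcal/mol too low.

Where on the path does that top lie? The transition state comes at 60% of the stretch of the path in which the bonds change. On its position, the blind forecast that the transition state would be late does not hold: judged by how far the bond changes have come, the transition state is central.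

What remains of the old bonds beyond the top? The same four contacts are the ones to inspect on the product side: 74% into the stretch of the path in which the bonds change, the electronic energy at B3LYP-D3(BJ)/def2-SVP in the gas phase stands at 32.5 kcal/mol above the complex of the two partners; C9-H4 is 1.12 Å long (bond order 0.80), O3-H8 is 1.03 Å long (0.64), C4-H4 is 1.65 Å long (0.13), N8-H8 is 1.47 Å long (0.23).

Do the changes fall into separate episodes? The blind forecast that the path would run in two stages does not hold: along the path the bonds change in one stage. And which of the two bonds to H8 moves first? Concerning that sequence, the forecast that N8-H8 would change before O3-H8 along the path stays open: the calculation does not settle it.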